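In `CC[C:8](=[O:7])[CH2:3][B:2](C)C>>CC[C:8]([O:7][B:2](C)C)=[CH2:3]`, the bond to be made is B2-O7 and the bond to be broken is B2-C3. As drawn, from left to right, this step is a 1,3-shift of boron from carbon to oxygen in an alpha-boryl ketone. The reactant is an open-chain ketone. Its carbonyl carbon, C8, has three neighbours: the doubly bonded oxygen O7, the methylene carbon C3 and an ethyl group. C3 carries two hydrogens and links C8 to boron. B2 is three-coordinate, bearing C3 and two methyl groups, while O7 is bonded to C8 alone. The four reacting atoms thus lie along the open chain B2, C3, C8, O7, with C3 and O7 both attached to C8 and boron on the carbon side of that unit. Neither molecule contains a ring, and neither carries a formal charge. Besides the two bonds that are made and broken, two bonds change in order in the same step: C3-C8 rises to a double bond, and C8-O7 drops to a single bond. In the product, boron stands on oxygen: O7 bridges C8 and B2, B2 bears O7 and two methyl groups, and C3 is a methylene end, joined by the new double bond to C8. Every hydrogen stays on its carbon, and no atom enters or leaves, so one molecule gives one molecule made of the same atoms, joined differently. The bonds to the ethyl group and to the two methyl groups are the same on both sides of the arrow. Electronic energies in the gas phase, barriers from the reactant at its lowest located minimum; both levels on geometries from B3LYP-D3(BJ)/def2-SVP. +0.3 kcal/mol: by so much this step's barrier moves from B3LYP/def2-SVP, 10.5 kcal/mol, to B3LYP-D3(BJ)/def2-SVP, 10.8 kcal/mol. Its class, 64 steps computed alike, has a median of +0.9 kcal/mol for that change, with eight of ten from +0.1 kcal/mol to +1.4 kcal/mol: this step lies inside that span. What to allow for on a next step of this class computed alike: 0.8 kcal/mol around the barrier at B3LYP/def2-SVP with the class's median added, as in eight of ten or more of these steps. For this step the sum is 11.4 kcal/mol and the barrier at B3LYP-D3(BJ)/def2-SVP 10.8 kcal/mol: 0.6 kcal/mol apart, within the allowance; with nothing added the two barriers lie 0.3 kcal/mol apart; this step is one of the 64 steps counted.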